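`[Au+:2]<-1(<-[C:5](C)#[C:4]1c1c(ccc(/C=C/C2Oc3c(cccc3)C(=C(C#N)C#N)C=2)c1)[NH2:3])<-[P:1](C)(C)C`

Next to gold Au2 you find phosphorus P1 and the alkyne carbons C4 and C5, and everything else in this complex hangs outward from them. Look at the whole step, a gold alkyne complex that ends as a gold indole form: `[Au+:2]<-1(<-[C:5](C)#[C:4]1c1c(ccc(/C=C/C2Oc3c(cccc3)C(=C(C#N)C#N)C=2)c1)[NH2:3])<-[P:1](C)(C)C>>[Au:2](<-[P:1](C)(C)C)[C:4]1=[C:5]([NH2+:3]c2ccc(cc21)/C=C/C1=CC(c2ccccc2O1)=C(C#N)C#N)C`.

OrbMol v2 (a neural network potential) supplied structures and energies. How do you read the drawing? An arrow shows a ligand atom that lends electrons to the metal, and arrows from neighbouring carbons stand for one side-on hold. What does that give you on the metal? In the starting complex Au2 holds trimethylphosphine, and the alkyne C4-C5 is the unit held side-on.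

Now walk outward from the alkyne. Carbon C5 carries a methyl group, and carbon C4 sits on a benzene ring. The amino nitrogen N3 sits on the neighbouring ring carbon. The same benzene ring also carries an ethenyl link to a chromene with a dicyanomethylene group, and that whole arm keeps its bonds from start to end.

What kind of step is this? What happens here is the attack of an ortho heteroatom on an aryl alkyne bound to gold. Which atoms move? As drawn, C5-N3 forms while Au2-C5 breaks. In the product form, C4, C5, N3 and the ring carbons between them make up a new ring fused to the benzene, an indole frame, with gold on C4 and hydrogens on N3. What about the charge? The complex carries a single positive charge in all, and the counterion was left out.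

The drawing leaves the shape open, and you can put that as questions. How far has N3 come at the saddle point? C5-N3 is 2.32 Å in the transition state and 1.52 Å in the product form. How far has gold left C5? In the reactant form Au2-C5 is 2.31 Å, at the saddle point 2.85 Å, in the product form 3.10 Å. Does gold keep its hold on C4 along the way? Au2-C4 stands at 2.12 Å at the saddle, against 2.30 Å in the reactant form and 2.07 Å in the product form. What becomes of the alkyne C4-C5? C4-C5 measures 1.26 Å at the saddle, against 1.23 Å in the reactant form and 1.33 Å in the product form. How does gold swing around C4? The angle Au2-C4-C5 passes from 75° in the reactant form to 113° at the saddle and to 130° in the product form. And the line through phosphorus and gold? At the transition state the angle P1-Au2-C4 is 171°, in the product form 176°.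

Now for the energies. OrbMol v2 was fitted to ωB97M-V/def2-TZVPD; a small network taught at that level on like steps corrected its electronic energies. The electronic energies hold no zero-point energy. The measure is gas-phase electronic energy, from the starting form, except where stated. The step asks a climb of 15.9 kcal/mol in electronic energy to the saddle point and carries 16.0 kcal/mol as the free energy of activation at 298 K and one atmosphere (low modes treated after Grimme). The barrier belongs to one starting conformer. The product form faces a return barrier of 19.3 kcal/mol in electronic energy. The correction enters the electronic energy only, and the thermal terms are the potential's own. Where does the step end? Counted from the start, the final form is 3.4 kcal/mol lower in electronic energy. In free energy at 298 K, the end minus the start is 0.2 kcal/mol.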